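A forecaster of this step had before it the structures and the bonds that change, and no calculated number: `CN(C(=O)c1cccc(c1)-c1cc(S(Nc2cc3c(cc2)cccc3NC(=O)c2ccccc2)(=O)=O)[c:4](OC)[cH:1][cH:9]1)C.F[C:5](F)F>>O=S(=O)(Nc1ccc2c(c(NC(c3ccccc3)=O)ccc2)c1)C1=[C:4]([C@H:1]([CH:9]C(=C1)c1cc(C(=O)N(C)C)ccc1)[C:5](F)(F)F)OC`. What happens here is an attack of a small carbon radical at a carbon of a six-membered aromatic ring. In the substrate, C1 carries hydrogen and stands between C9 and C4. C4 bears the methoxy group, and the carbon next to C4 on the other side bears the sulfonamide group. A further aryl ring with a dimethylamide group sits on the ring carbon next to C9. C1-C5 forms, and no bond is drawn as breaking. In the product, C1 carries hydrogen and the trifluoromethyl group, C1-C9 and C4-C1 drop to a single bond, and C9 is drawn as the radical carbon.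

The forecaster reasoned that the trifluoromethyl radical is electrophilic and that the methoxy group feeds electron density to C1. It thought that the electron-poor radical should draw charge from the ring at the transition state. The forecaster judged that the electron-withdrawing sulfonamide group meta to C1 should matter only modestly. The forecaster concluded that the strong new carbon-carbon bond should make the addition clearly exothermic and the transition state early. The forecaster argued that the entropy cost of bringing two species together should dominate the free energy barrier, with the electronic part behind it. The forecaster inferred that an early transition state should leave the forming bond C1-C5 long.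

Values are gas-phase free energy (298 K and 1 atm, low modes treated after Grimme), counted from the separated molecules. The origin of the structures and energies is a neural network potential named OrbMol v2. For the step as a whole, the computation shows a reaction energy of -8.3 kcal/mol, between the separated, relaxed molecules of both sides. The addition itself has a 14.7 kcal/mol barrier, and the blind forecast of 11.0 kcal/mol for the barrier proved 3.7 kcal/mol too low. The path began from one initial conformer.

Within the ring, the computed structures show C1-C9 at 1.39 Å at the reactant end, C1-C9 at 1.41 Å at the transition state and C1-C9 at 1.50 Å at the path's end. The neighbouring ring bond has C4-C1 at 1.39 Å in the path's first minimum, C4-C1 at 1.42 Å at the saddle and C4-C1 at 1.50 Å at the end of the path. The new bond appears with a C1-C5 separation of 1.54 Å at the path's end. Next comes C1-C5 at 2.18 Å at the transition state, and the guess of 2.30 Å for C1-C5 came out 0.12 Å too long. The potential was built to copy ωB97M-V/def2-TZVPD. A shift fitted to DFT on related steps raised the energy of the separated reactants by four tenths of a kcal/mol.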